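`C=C[C:7]#[N+:6][O-:1].COc1ccc(S(=O)(=O)[C:9]#[N:4])cc1`

Two bonds have to be made, C7-N4 and O1-C9, and no bond has to be broken outright, in the reaction `C=C[C:7]#[N+:6][O-:1].COc1ccc(S(=O)(=O)[C:9]#[N:4])cc1>>C=C[c:7]1[n:6][o:1][c:9](S(=O)(=O)c2ccc(OC)cc2)[n:4]1`. As drawn, from left to right, this step is a 1,3-dipolar cycloaddition of a nitrile oxide to a cyano group. The nitrile oxide `C=C[C:7]#[N+:6][O-:1]` carries a vinyl group on C7; a triple bond joins C7 to N6, N6 bears the formal positive charge, and O1, singly bound to N6, bears the formal negative charge. The sulfonyl cyanide `COc1ccc(S(=O)(=O)[C:9]#[N:4])cc1` has its cyano group, C9 triple-bonded to N4, bound through C9 to the sulfur of a sulfonyl group. The sulfur's remaining carbon substituent is a benzene ring with a methoxy group para to it. At the reacting atoms, then, C7 has the vinyl carbon as its substituent and C9 has the sulfonyl sulfur as its substituent, while N4 and O1 are terminal atoms with no further substituent. The new bond C7-N4 joins the carbon of the nitrile oxide to the nitrogen of the cyano group, and the new bond O1-C9 joins the oxygen of the nitrile oxide to the carbon of the cyano group. The product `C=C[c:7]1[n:6][o:1][c:9](S(=O)(=O)c2ccc(OC)cc2)[n:4]1` is an oxadiazole, a five-membered ring of O1, N6, C7, N4 and C9. In this ring C7-N6 and N4-C9 are drawn as double bonds, and the formal charges on N6 and O1 are absent. The structures are the gas-phase ones throughout, and a solvent model is laid on them in single-point calculations; the zero of every barrier is the separated molecules; all barriers rest on electronic energies from B3LYP-D3(BJ)/def2-SVP. For this step a barrier of 5.4 kcal/mol in the gas phase stands beside one of 6.9 kcal/mol in a conductor-like polarizable continuum model of toluene; that makes a shift of +1.5 kcal/mol. Looking at all 67 counted steps of this class, a median shift of +2.0 kcal/mol is found, and a span of +1.4 kcal/mol to +2.7 kcal/mol for eight of ten; this step, itself not counted, lies within that span. For a further step that belongs to this class, to get the barrier in the conductor-like model of toluene, add 2.0 kcal/mol to the one in the gas phase, plus or minus 0.7 kcal/mol, the farthest that the span runs from its median; no error of a continuum model is in that margin, only the spread of the shift. For the step at hand, 5.4 kcal/mol plus 2.0 kcal/mol gives 7.4 kcal/mol; the calculation in the conductor-like model of toluene gives 6.9 kcal/mol; the two lie 0.5 kcal/mol apart, inside the margin; with nothing added the gap would be 1.5 kcal/mol.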